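Which groups sit on the reacting atoms of `c1coc([C:7]([O:8][CH2:1][CH:2]=[CH2:4])=[CH2:9])n1>>c1coc([C:7](=[O:8])[CH2:9][CH2:4][CH:2]=[CH2:1])n1`? An oxazole ring, five atoms with one oxygen and one nitrogen, carries C7 at its carbon between those two ring heteroatoms. C7 also bears the ether oxygen O8 and a double bond to the methylene end C9. O8 links C7 to an allyl chain: C1 is the methylene carbon on oxygen, C2 is the inner carbon with one hydrogen, and C4 is the terminal methylene, joined to C2 by a double bond.

Which atoms are the two ends of the reacting chain? Reading along the bonds gives C9, C7, O8, C1, C2 and C4. A double bond stands at each end of this chain, and O8-C1 is its middle bond. The two outer atoms, C9 and C4, are both methylene carbons.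

What has to change to reach the product? The product is `[CH2:1]=[CH:2][CH2:4][CH2:9][C:7](=[O:8])c1ncco1`, an isomer of the reactant, so one molecule rearranges here and nothing enters or leaves. C9-C4 is a new bond, and O8-C1 is lost. C7-O8 rises to a double bond, so the enol ether becomes a ketone beside the oxazole ring. C9-C7 drops to a single bond. C1-C2 rises to a double bond, and C2-C4 drops to a single bond, so C1 is now the terminal methylene of the chain. The oxazole ring keeps all its bonds as drawn.

What shape do the reacting atoms take on the way? In the calculation, C9, C7, O8, C1, C2 and C4 form a ring of six atoms at the transition state, and that ring is a boat.

How high is the barrier to this boat?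

No structure was relaxed in a solvent: each number there rests on single points at the gas-phase geometries and is set against the gas phase; energies are electronic, at B3LYP-D3(BJ)/def2-SVP, the barrier counted from the minimum at the reactant end of the path; 0.5 kcal/mol or less counts as about the same.

For this rearrangement the calculation gives a barrier of 27.5 kcal/mol in the gas phase.

In acetonitrile the conductor-like model lowers the barrier by 1.4 kcal/mol and SMD lowers it by 1.4 kcal/mol.

In toluene the conductor-like model lowers the barrier by 0.7 kcal/mol and SMD lowers it by 0.9 kcal/mol.

Of the two solvents in the conductor-like model, acetonitrile gives the lower barrier, by 0.7 kcal/mol.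

The charges are IAO charges.

The labelled atoms are, as drawn, C1, C2 and C4 of the allyl chain, the ether oxygen O8, and C7 and C9 of the vinyl unit; at them C9-C4 forms, O8-C1 breaks, C7-O8 rises to a double bond, C1-C2 rises to a double bond, C9-C7 drops to a single bond and C2-C4 drops to a single bond.

The labelled atoms bear 0.13 e more charge, whatever its sign, at the transition state than at the reactant end of the path.

Take 100 steps computed alike whose labelled atoms bear over 0.10 e more charge, signs aside, at the transition state: acetonitrile in the conductor-like model lowers the barrier in 64 of them, leaves it about the same in 20 and raises it in 16; this step is among the 64 with the lower barrier; in SMD acetonitrile lowers this step's barrier.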